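`CC/[CH:1]=[N+:8](/C)[O-:4].CO[C:6]#[C:2]C>>CC[C@H:1]1[N:8](C)[O:4][C:6](OC)=[C:2]1C`

`CC/[CH:1]=[N+:8](/C)[O-:4].C[C:2]#[C:6]C(F)(F)F>>CC[C@@H:1]1[N:8](C)[O:4][C:6](C(F)(F)F)=[C:2]1C`

The pair shown is made of two reactions of a single class: each time, from left to right as drawn, a 1,3-dipolar cycloaddition of a nitrone to an alkyne.

Both reactions start from the same nitrone: C1 bears an ethyl group and one hydrogen and is double-bonded to N8, and N8 carries a methyl group and O4, with a formal positive charge on N8 and a formal negative charge on O4. Its partner on the left-hand side is in each case an alkyne with a triple bond C2-C6, and C2 bears a methyl group. On the right-hand side of each reaction stands one molecule, a five-membered ring of C1, N8, O4, C6 and C2. This ring holds two bonds absent from the left-hand side: C1-C2 forms between the nitrone carbon and the alkyne carbon C2, and O4-C6 forms between the nitrone oxygen and the alkyne carbon C6. No bond is lost outright. C1-N8 drops to a single bond, C2-C6 is a double bond in the ring, and the formal charges on N8 and O4 are gone. The one group that is changed stands on C6: a methoxy group in the methoxy member, a trifluoromethyl group in the trifluoromethyl member. On the left-hand side it sits on the alkyne carbon C6, an atom whose bonds change; on the right-hand side it sits on the same atom, now the ring carbon bonded to O4 and C2.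

What is compared throughout is the electronic reaction energy at B3LYP-D3(BJ)/def2-SVP; right-hand side less left-hand side, taken between the separate, relaxed molecules of the two sides: that is either member's reaction energy; the four numbers rest on the structures optimised in the gas phase; reaction energies are ranked with their signs, the more negative being the lower, and not ranked at 1.0 kcal/mol or less apart.

The methoxy member has a reaction energy of -56.7 kcal/mol in the gas phase, the trifluoromethyl member one of -48.2 kcal/mol: a difference of 8.5 kcal/mol, and the methoxy member lies lower.

The reaction energies in a conductor-like polarizable continuum model of acetonitrile are -50.9 kcal/mol (the methoxy member) and -43.2 kcal/mol (the trifluoromethyl member); the difference comes to 7.7 kcal/mol, and the lower value belongs to the methoxy member.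

The trifluoromethyl member's reaction energy less the methoxy member's equals the energy of an exchange on paper, in which the trifluoromethyl member's reaction runs forwards and the methoxy member's backwards.

Between the gas phase and the conductor-like model of acetonitrile the shifts in reaction energy are +5.8 kcal/mol for the methoxy member, +5.0 kcal/mol for the trifluoromethyl member: the difference goes from +8.5 kcal/mol to +7.7 kcal/mol, a change of 0.8 kcal/mol.

From 461 reactions of this class 482 pairs were formed and counted: one reaction energy shifts by 5.3 kcal/mol and a pair's difference by 0.4 kcal/mol (median sizes); in eight pairs out of ten the difference changes by 0.9 kcal/mol at most; of 315 pairs with a lower member in the gas phase, that member is still the lower in the conductor-like model of acetonitrile in 285, the other one in none, and the call is too close in 30; this pair was itself counted for the class.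

Looking ahead to the next pair of this class, carry the difference in the gas phase over unchanged; eight times out of ten the difference in the conductor-like model of acetonitrile lies within 0.9 kcal/mol of that; in 285 of the 315 ranked pairs the lower member stays the same; one reaction energy alone shifts by 5.3 kcal/mol in the median, at least double the 0.4 kcal/mol of a difference; the counts compare one setting with the other and give no verdict on the continuum model.

Held against that rule, this pair's difference changes by 0.8 kcal/mol, within the rule's 0.9 kcal/mol; and the methoxy member keeps the lower reaction energy from the gas phase to the conductor-like model of acetonitrile.

How often such an estimate holds was counted on some computed cases of the class; for further cases it may hold less often.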